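Let us put the step on the board: `N#C[C:1]#[N+:7][O-:8].COC(=O)[C:3]1=[CH:9]C(=O)C=CC1=O>>COC(=O)[C@@:3]12C(=O)C=CC(=O)[C@@H:9]1[C:1](C#N)=[N:7][O:8]2`. The forecaster thought that both molecules should be electron poor. It reasoned that the cyano group on C1 would pull density out of one and that the two ring carbonyls and the ester group on C3 would pull density out of the other.

The step drawn here, read from left to right, is a 1,3-dipolar cycloaddition of a nitrile oxide to an alkene. Partner A is `N#C[C:1]#[N+:7][O-:8]`, which bears C1, N7 and O8, and partner B is `COC(=O)[C:3]1=[CH:9]C(=O)C=CC1=O`, which bears C3 and C9.

Let us read the drawing slowly before we go on. C1, N7 and O8 form the three-atom chain of partner A, and the cyano group hangs on C1. Partner B is a six-membered ring with two ring carbonyls; C3 carries the ester group and C9 carries a hydrogen. Two bonds form, C1-C9 and O8-C3, and a new ring of five atoms closes onto the old one. The C9-C3 double bond drops to a single bond, and the C1-N7 triple bond drops to a double bond.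

The forecaster reasoned that matching two such partners would leave the step without a strong donor-acceptor push. It argued that the cost should lie in lost conjugation and in bending both partners toward each other. It expected the entropic cost of bringing two molecules together to count on top of that.

Then the forecaster turned to the two contacts. The forecaster judged C9 to be the open carbon and mistook it for the more nucleophilic end of the double bond, though the ester group on C3 makes C9 the more electrophilic end. It expected C1-C9 to be well advanced at the saddle. The forecaster thought that C3 would be the harder carbon to reach, with the ester group on it and a ring carbonyl beside it. It reasoned that the oxygen end should bond more weakly at the saddle, and that O8-C3 should therefore stay the longer distance. The forecaster concluded that the transition state should lie early on the path, since the bonds would be long and the dipole only partly bent.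

Now to the saddle point itself. The calculation locates it with a single imaginary frequency of 406i cm-1. Along the path the bonds change in one stage.

Let us measure across the gap from C1 to C9, where the optimised structure has a C1-C9 distance of 2.11 Å at the transition state. The forecast of 2.12 Å for C1-C9 was 0.01 Å too long, which counts as a hit. At the other end of the ring under construction we find an O8-C3 distance of 2.35 Å. The forecast of 2.48 Å for O8-C3 was 0.13 Å too long, which counts as a hit. For scale, the finished ring has a C1-C9 distance of 1.52 Å at the product end of the path and an O8-C3 distance of 1.46 Å.

Next we turn from distances to bonding. The bond orders are of Wiberg's kind, in the IAO basis and the charges are IAO charges, at B3LYP-D3(BJ)/def2-SVP. The two new contacts show a C1-C9 bond order of 0.33 at the transition state and an O8-C3 bond order of 0.19. Among the bonds already present in the partners, the saddle point has a C1-N7 bond order of 1.96, a C9-C3 bond order of 1.48 and an N7-O8 bond order of 1.49. Expressed as progress, C1-C9 has covered 35% of the way to its product bond order, and O8-C3 has covered 21% of the way to its product bond order. On average the two forming bonds stand at 28% of their change in bond order. The blind forecast that the transition state would be early holds: the saddle point is early.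

The motion across the saddle point is worth a look too. Of the stretching of the two forming bonds in the imaginary mode, C1-C9 makes up 74%. Along the path C1-C9 changes before O8-C3.

Now the energies. The setting, unless another is named: free energy (harmonic, 1 atm), ωB97M-V/def2-TZVP//B3LYP-D3(BJ)/def2-SVP, the gas phase, with a barrier measured from the separated molecules.

We begin with the frontier orbitals on the board. Partner A offers the HOMO of partner A at -8.4 eV at B3LYP-D3(BJ)/def2-SVP and the LUMO of partner A at -2.3 eV at B3LYP-D3(BJ)/def2-SVP. Partner B offers the HOMO of partner B at -7.5 eV at B3LYP-D3(BJ)/def2-SVP and the LUMO of partner B at -3.9 eV at B3LYP-D3(BJ)/def2-SVP. Pairing them across, the gap from the HOMO of partner A to the LUMO of partner B at B3LYP-D3(BJ)/def2-SVP, 4.5 eV, is smaller than the gap from the HOMO of partner B to the LUMO of partner A at B3LYP-D3(BJ)/def2-SVP, 5.2 eV.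

Next we ask what it takes to bend each molecule into its saddle geometry. The electronic distortion energy of partner B at B3LYP-D3(BJ)/def2-SVP in the gas phase, 4.9 kcal/mol, is smaller than that of partner A, 19.8 kcal/mol. Against that distortion stands an electronic interaction energy of -17.4 kcal/mol between the two distorted partners at the transition state at B3LYP-D3(BJ)/def2-SVP in the gas phase.

Let us write the whole step on the right of the board, where it carries a -28.6 kcal/mol reaction energy at ωB97M-V/def2-TZVP//B3LYP-D3(BJ)/def2-SVP in the gas phase, in free energy (harmonic, 1 atm), between the separate, relaxed molecules of the two sides. That leaves the climb itself. The calculation gives a 7.2 kcal/mol barrier at B3LYP-D3(BJ)/def2-SVP in the gas phase, in electronic energy, above the separated molecules. The figure that answers our question is a 22.6 kcal/mol barrier at ωB97M-V/def2-TZVP//B3LYP-D3(BJ)/def2-SVP in the gas phase, in free energy (harmonic, 1 atm), above the separated molecules. The blind forecast of 24.0 kcal/mol for the barrier in free energy (harmonic, 1 atm) above the separated molecules at ωB97M-V/def2-TZVP//B3LYP-D3(BJ)/def2-SVP in the gas phase was 1.4 kcal/mol too high, which counts as a hit.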